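How high is the barrier of this step, and what does "the barrier" mean when one saddle point can carry several numbers?

Take the groups around the reacting atoms in `Cl[C:10]([CH:3]=[C:9]=[O:7])=[O:4].C[C:8](c1cccc(Cl)c1)=[O:1]>>C[C@@:8]1(c2cccc(Cl)c2)[O:4][C:10](Cl)=[CH:3][C:9](=[O:7])[O:1]1`. C10 carries a chlorine and O4, and C3 links it to the ketene carbon C9, which carries O7. In the ketone, C8 carries a methyl group, O1 and an aryl ring with a meta chlorine. Two bonds form, O4-C8 and C9-O1. C10-C3 rises to a double bond. O4-C10 drops to a single bond, C3-C9 drops to a single bond, and C8-O1 drops to a single bond. The product holds a six-membered ring.

The step drawn here, read from left to right, is a [4+2] cycloaddition of an alpha-oxoketene with a carbonyl compound to a 1,3-dioxin-4-one.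

The forecaster reasoned that C9 should be extremely electrophilic. The forecaster thought that the chlorine and the acyl conjugation would strip the ketene of still more electron density. The forecaster judged the ketone a rather poor nucleophile at oxygen. It expected that weakness to raise the barrier somewhat, but it expected the electrophilic ketene to keep the barrier in check. The forecaster reasoned that the ketene cumulene and the ketone carbonyl would give up strong pi bonds for new carbon-oxygen sigma bonds, and it expected a clearly exothermic step. The lost conjugation between the aryl ring and the carbonyl should temper that gain.

Now for the numbers, all of which belong to one saddle point. From here on, energies are given in electronic energy at ωB97M-V/def2-TZVP//B3LYP-D3(BJ)/def2-SVP in the gas phase, unless something else is named, and a barrier is counted from the separated molecules. The calculation gives this saddle point a barrier in electronic energy above the separated molecules at ωB97M-V/def2-TZVP//B3LYP-D3(BJ)/def2-SVP in the gas phase that comes to 4.2 kcal/mol. On the height of the climb, the blind forecast of 17.0 kcal/mol for the barrier in electronic energy above the separated molecules at ωB97M-V/def2-TZVP//B3LYP-D3(BJ)/def2-SVP in the gas phase lies 12.8 kcal/mol over the calculated value.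

Next, change the kind of energy. Zero-point energy is the energy of vibration that a molecule retains even at absolute zero. Including it brings us to a barrier in electronic energy with zero-point energy above the separated molecules at ωB97M-V/def2-TZVP//B3LYP-D3(BJ)/def2-SVP in the gas phase that comes to 5.6 kcal/mol. Enthalpy comes next, with a barrier in enthalpy above the separated molecules at ωB97M-V/def2-TZVP//B3LYP-D3(BJ)/def2-SVP in the gas phase that comes to 5.1 kcal/mol. Free energy then gives a barrier in free energy (harmonic, 1 atm) above the separated molecules at ωB97M-V/def2-TZVP//B3LYP-D3(BJ)/def2-SVP in the gas phase that comes to 19.0 kcal/mol. Changing the treatment of the low modes leads to a barrier in free energy (low modes after Grimme, 1 atm) above the separated molecules at ωB97M-V/def2-TZVP//B3LYP-D3(BJ)/def2-SVP in the gas phase that comes to 20.0 kcal/mol. The standard state is the remaining choice, and moving to the other one gives a barrier in free energy (harmonic, 1 M) above the separated molecules at ωB97M-V/def2-TZVP//B3LYP-D3(BJ)/def2-SVP in the gas phase that comes to 17.1 kcal/mol. With both choices changed, the calculation arrives at a barrier in free energy (low modes after Grimme, 1 M) above the separated molecules at ωB97M-V/def2-TZVP//B3LYP-D3(BJ)/def2-SVP in the gas phase that comes to 18.1 kcal/mol.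

Each figure so far counts from the separated molecules. The minimum at the reactant end of the path offers another starting point, the complex of the two partners. Seen from there, the saddle point shows a barrier in electronic energy above the complex of the two partners at ωB97M-V/def2-TZVP//B3LYP-D3(BJ)/def2-SVP in the gas phase that comes to 10.7 kcal/mol. The same saddle point also has a barrier in free energy (harmonic, 1 M) above the complex of the two partners at ωB97M-V/def2-TZVP//B3LYP-D3(BJ)/def2-SVP in the gas phase that comes to 14.0 kcal/mol.

Last, consider where the step leads. The step has a -18.9 kcal/mol reaction energy in electronic energy between the separate, relaxed molecules of the two sides at ωB97M-V/def2-TZVP//B3LYP-D3(BJ)/def2-SVP in the gas phase. The blind forecast of -19.0 kcal/mol for the reaction energy in electronic energy between the separate, relaxed molecules of the two sides at ωB97M-V/def2-TZVP//B3LYP-D3(BJ)/def2-SVP in the gas phase lies 0.1 kcal/mol under the calculated value and counts as a hit. The path has a -12.4 kcal/mol reaction energy in electronic energy between the minima at the two ends of the path at ωB97M-V/def2-TZVP//B3LYP-D3(BJ)/def2-SVP in the gas phase. The same path has a -8.4 kcal/mol reaction energy in electronic energy between the minima at the two ends of the path at B3LYP-D3(BJ)/def2-SVP in the gas phase.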